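`C[C:6]#[N+:5][N-:1][C:7](c1ccccc1Cl)=[CH2:2]`

Bonds to keep track of in this one: C6-C2, N1-C7, C6-N5, C7-C2 and N1-N5, all in this reaction: `C[C:6]#[N+:5][N-:1][C:7](c1ccccc1Cl)=[CH2:2]>>C[C:6]1=[N:5][N:1]=[C:7](c2ccccc2Cl)[CH2:2]1`. The step drawn here, read from left to right, is a 1,5-electrocyclisation of an N-vinyl nitrile imine.

Reactant first, for my own sake: `[CH2:2]=[C:7]([N-:1][N+:5]#[C:6]C)c1ccccc1Cl`. Read it as an open chain of five atoms, from the methylene end to the nitrile carbon: C2, C7, N1, N5, C6. C2 is a terminal carbon with two hydrogens, double-bonded to C7. C7 has no hydrogen. It carries a benzene ring, and that ring has a chlorine on the carbon next to the one attached to C7, so the chlorine is ortho. C7 is single-bonded to N1. N1 has the formal negative charge and no hydrogen. N5 has the formal positive charge, also no hydrogen, and is single-bonded to N1 and triple-bonded to C6. C6 carries a methyl group. Both ends of the chain are carbons: C2 with its two hydrogens, C6 with its methyl group.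

Now the changes, bond by bond. One bond forms, C6-C2, joining the two ends of the chain, and none breaks. C6-N5 drops to a double bond. C7-C2 drops to a single bond. N1-C7 rises to a double bond. N1-N5 is drawn as a single bond on both sides, so the drawing alone gives me nothing to write down for it.

The product, `C[C:6]1=[N:5][N:1]=[C:7](c2ccccc2Cl)[CH2:2]1`, holds a new five-membered ring and no formal charge. The ring is closed by C6-C2 and runs through C6, N5, N1, C7 and C2. C2 now bears two carbon neighbours and its two hydrogens, C6 bears the methyl group and a double bond to N5, and C7 bears the chlorophenyl ring and a double bond to N1.

B3LYP-D3(BJ)/def2-SVP for energies, geometries and harmonic frequencies alike, an ideal gas at 298.15 K and 1 atm; in this class one molecule passes through the saddle point, and barriers count from the reactant at its lowest located minimum. From electronic to Gibbs free energy a barrier adds three changes: zero-point energy, thermal enthalpy, and entropy times minus the temperature. 16.2 kcal/mol in electronic energy, 16.7 kcal/mol in free energy: a correction of +0.5 kcal/mol. The entropy term alone comes to +1.9 kcal/mol: a single molecule keeps its translation and nearly all its rotation on the way to the saddle point. 99 reactions counted for the class: a median correction of +0.7 kcal/mol, four in five between -0.1 kcal/mol and +1.2 kcal/mol; here it lies inside that range. For a further reaction of the class: its electronic barrier plus 0.7 kcal/mol, margin 0.8 kcal/mol: enough in at least four of five counted reactions. This reaction's own sum, 16.9 kcal/mol, misses the computed 16.7 kcal/mol by 0.2 kcal/mol: inside the margin.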